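`CC[N+:9](=[CH2:1])[O-:7].C[C:4](C)=[CH2:8]`

Ring first. The five atoms C1, N9, O7, C8 and C4 are the ones to watch in `CC[N+:9](=[CH2:1])[O-:7].C[C:4](C)=[CH2:8]>>CC[N:9]1[CH2:1][C:4](C)(C)[CH2:8][O:7]1`. The step drawn here, read from left to right, is a 1,3-dipolar cycloaddition of a nitrone to an alkene. On the left, N9 carries the ethyl group and a positive formal charge, with a double bond to the methylene carbon C1 and a single bond to O7, which holds the negative formal charge. The partner has a double bond between C4, which bears two methyl groups, and the methylene carbon C8. C1 and O7 are the two ends of the three-atom unit C1, N9, O7; C4 and C8 are the two ends of the partner's double bond.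

Two bonds form: C1-C4 and O7-C8. So C1 joins the carbon with the two methyl groups, and O7 joins the methylene carbon C8. C1-N9 drops to a single bond, and C4-C8 drops to a single bond. N9-O7 is drawn single on both sides. The formal charges on N9 and O7 are gone on the right. Walk round the drawn product: N9 to C1, C1 to C4, C4 to C8, C8 to O7, O7 back to N9. The product as drawn has a five-membered ring, with the ethyl group on the nitrogen and both methyl groups on one ring carbon.

Conventions for later me: what follows is electronic energy at B3LYP-D3(BJ)/def2-SVP in the gas phase wherever nothing else is named, with each barrier counted from the complex of the two partners. By bond order is meant the Wiberg bond order in the IAO basis, by charge the IAO charge.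

Keep an eye on C1-C4 and O7-C8 here: at 4% of the stretch of the path in which the bonds change the electronic energy at B3LYP-D3(BJ)/def2-SVP in the gas phase is 7.9 kcal/mol above the complex of the two partners, with C1-C4 at 2.70 Å (bond order 0.05), O7-C8 at 2.52 Å (0.06).

Where does the transition state lie? The transition state lies at 48% of the stretch of the path in which the bonds change. Judged by how far the bond changes have come, the transition state is early.

How high is that saddle? The calculation finds a barrier in electronic energy above the complex of the two partners at B3LYP-D3(BJ)/def2-SVP in the gas phase that comes to 18.4 kcal/mol. Right beside it stands a barrier in electronic energy above the complex of the two partners at ωB97M-V/def2-TZVP//B3LYP-D3(BJ)/def2-SVP in the gas phase that comes to 21.6 kcal/mol. The path runs in one stage.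

Look again at C1-C4 and O7-C8, the two new bonds: at 76% of the stretch of the path in which the bonds change the electronic energy at B3LYP-D3(BJ)/def2-SVP in the gas phase is 6.6 kcal/mol above the complex of the two partners, with C1-C4 at 1.80 Å (bond order 0.78), O7-C8 at 1.86 Å (0.70).

Note that the point at 76% of that stretch is not the path's end: its energy stands 26.8 kcal/mol above the minimum at the product end of the path. The calculation gives the step a reaction energy in electronic energy between the minima at the two ends of the path at B3LYP-D3(BJ)/def2-SVP in the gas phase that comes to -20.2 kcal/mol.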